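The difluoromethyl member: `CC(=O)[N-:4]/[N+:8](C)=[N:7]/C(F)(F)F.FC(F)[C:5]#[CH:3]>>CC(=O)[N:4]1[N:8](C)[N:7](C(F)(F)F)[C:5](C(F)F)=[CH:3]1`

The chloro member: `CC(=O)[N-:4]/[N+:8](C)=[N:7]/C(F)(F)F.Cl[C:5]#[CH:3]>>CC(=O)[N:4]1[N:8](C)[N:7](C(F)(F)F)[C:5](Cl)=[CH:3]1`

The two reactions drawn here belong to one class: read from left to right, each is a 1,3-dipolar cycloaddition of an azimine to an alkyne.

The single change between the two structures sits on C5 of the alkyne: a difluoromethyl group in the difluoromethyl member, a chlorine atom in the chloro member. Everything else in the two drawings is shared. The alkyne is terminal: C3 carries a hydrogen, and C5 carries the changed group. The other partner is the same molecule in both reactions, a chain of three nitrogens. At one end, N4 holds an acetyl group and the negative charge. In the middle, N8 holds a methyl group and the positive charge. At the other end, N7 holds a trifluoromethyl group and is double-bonded to N8.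

Two bonds form: N7-C5 and N4-C3. They join the two ends of the nitrogen chain to the two alkyne carbons. No bond breaks. N7-N8 drops to a single bond, and C5-C3 goes from a triple bond to a double bond. The changed group stands directly on a reacting atom: C5 takes the new bond to N7, and its neighbour C3 takes the new bond to N4. Each product is a neutral ring of five atoms, N4, N8, N7, C5 and C3, with the double bond between C5 and C3. The acetyl, methyl and trifluoromethyl groups stay on their nitrogens, the hydrogen stays on C3, and the difluoromethyl group or chlorine atom stays on C5.

Two barriers that lie 1.0 kcal/mol or less apart count as too close to call; electronic energy and the gas phase apply to every barrier here; either member's barrier starts from the separated molecules; both levels use one set of geometries, optimised at B3LYP-D3(BJ)/def2-SVP.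

The difluoromethyl member comes to a barrier of 12.3 kcal/mol at B3LYP/def2-SVP, the chloro member to one of 15.8 kcal/mol; the gap is 3.5 kcal/mol, and the lower barrier is the difluoromethyl member's.

The difluoromethyl member's barrier stands at 4.7 kcal/mol and the chloro member's at 8.2 kcal/mol at B3LYP-D3(BJ)/def2-SVP; the gap is 3.5 kcal/mol, and the lower barrier is the difluoromethyl member's.

From B3LYP/def2-SVP to B3LYP-D3(BJ)/def2-SVP the difluoromethyl member's barrier moves by -7.6 kcal/mol and the chloro member's by -7.6 kcal/mol: taken as the chloro member's barrier less the difluoromethyl member's, the gap is +3.5 kcal/mol before the change and after, the same to the tenth.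

Over 354 counted pairs, made of 297 reactions of this class, the median size of a barrier's move is 8.6 kcal/mol, that of a gap's move 0.4 kcal/mol; 0.8 kcal/mol or less is the move of eight gaps in ten; of the 214 pairs with a called gap at B3LYP/def2-SVP the order is the same at B3LYP-D3(BJ)/def2-SVP for 196, the other way round for 2 and too close to call for 16; this pair is among those counted.

With a further pair of the class in view, the gap at B3LYP/def2-SVP stands for the gap at B3LYP-D3(BJ)/def2-SVP, give or take 0.8 kcal/mol in eight cases of ten; against a gap's 0.4 kcal/mol, a barrier's own median move is 8.6 kcal/mol: twice as much or more; the 0.8 kcal/mol comes from the spread of the gaps' moves and says nothing of the error of either level.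

This pair's own move of the gap, 0.0 kcal/mol, lies within the 0.8 kcal/mol that covers eight cases of ten; and the order stands: the lower barrier is the difluoromethyl member's at B3LYP/def2-SVP and at B3LYP-D3(BJ)/def2-SVP.

How often such an estimate holds was counted on some computed cases of the class; for further cases it may hold less often.

With the geometries unchanged, a better level, ωB97M-V/def2-TZVP, gives barriers of 11.9 kcal/mol for the difluoromethyl member and 14.6 kcal/mol for the chloro member.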